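Student: How high is the barrier when the alkoxide opens this epoxide at its methylene carbon, and what does the transition state look like?

Let us begin with what a forecaster could see and what was hidden from it. It had the drawn structures, the list of bonds that change, the level and the medium. It had no energy, no length and no charge from the calculation. The whole step is `CC(C)[O-:2].C=C[C@H]1[CH2:6][O:1]1>>C=C[C@@H]([CH2:6][O:2]C(C)C)[O-:1]`. To fix the names, partner A is `CC(C)[O-:2]`, which bears O2, and partner B is `C=C[C@H]1[CH2:6][O:1]1`, which bears O1 and C6. The drawings show a three-membered ring in partner B, made of O1, C6 and the carbon that carries the vinyl group. C6 has two hydrogens. O2 carries the formal negative charge of partner A and sits on a carbon with two methyl groups. In the step O2-C6 forms and C6-O1 breaks, and the formal negative charge ends on O1.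

From these drawings the forecaster reasoned toward a barrier. It reasoned that the two methyl groups next to the attacking oxygen would add some resistance. The forecaster thought that this resistance should stay limited, since the attacked carbon has only hydrogens besides its ring bonds. The forecaster judged an alkoxide to be a poor leaving group in general, but it reasoned that the opening of the small ring would compensate. The forecaster concluded that the barrier should be of middling height. For the geometry it pictured a backside approach at C6, and it expected both partial bonds to be long. The forecaster argued that an energy-releasing step should not have a late transition state. It expected the ring bond to be stretched and the new bond to be a little longer still, so that the two distances would be nearly balanced. The position of the transition state was therefore guessed to be central.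

Now to the calculation, starting with geometry. At the outset the ring bond appears as C6-O1 measuring 1.43 Å at the reactant end of the path. The optimised saddle point has a single imaginary frequency of 577i cm-1, and the motion belongs to both changing bonds: O2-C6 makes up 48% of the stretching of the two forming and breaking bonds in the imaginary mode, while C6-O1 makes up 52% of the stretching of the two forming and breaking bonds in the imaginary mode. The new bond comes out as O2-C6 measuring 2.14 Å at the transition state. On that distance, the forecast of 2.05 Å for O2-C6 was 0.09 Å too short, which counts as a hit. The ring bond at the same point shows up as C6-O1 measuring 1.76 Å. The forecast of 1.98 Å for C6-O1 was 0.22 Å too long.

Next comes the question of how much bonding has shifted. A word on definitions is needed here: charges are IAO charges and bond orders are Wiberg bond orders in the IAO basis, at B3LYP-D3(BJ)/ma-def2-SVP (with p functions on hydrogen). The saddle point carries an O2-C6 bond order of 0.27 at the transition state and a C6-O1 bond order of 0.59. Bond by bond, O2-C6 has covered 29% of the way to its product bond order, and C6-O1 has covered 40% of the way to its product bond order. In the mean, the two forming and breaking bonds have made 34% of their change in bond order on average. Regarding where the saddle point lies along the path, the blind forecast that the transition state would be central does not hold: the transition state is early.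

The charge can be followed atom by atom. O2 starts with a charge of -1.02 e on O2 at the reactant end of the path and has a charge of -0.83 e on O2 at the transition state. O1 starts with a charge of -0.47 e on O1 at the reactant end of the path and has a charge of -0.69 e on O1 at the transition state. Counted over the whole molecule, partner A has given up 0.22 e of charge at the transition state.

That leaves your question about height, and for it a convention has to be set: barriers are counted from the separated molecules; the geometries were optimised in that medium too; unless something else is named they are given in electronic energy, in a conductor-like polarizable continuum model of methanol, at ωB97M-V/def2-TZVP//B3LYP-D3(BJ)/ma-def2-SVP (with p functions on hydrogen). The step as a whole has a reaction energy of -28.8 kcal/mol in electronic energy between the separate, relaxed molecules of the two sides at ωB97M-V/def2-TZVP//B3LYP-D3(BJ)/ma-def2-SVP (with p functions on hydrogen) in a conductor-like polarizable continuum model of methanol. The cost of reaching the saddle point can be split between the two molecules: the 0.1 kcal/mol of electronic energy to distort partner A, the 17.8 kcal/mol of electronic energy to distort partner B and the electronic interaction energy of -7.7 kcal/mol between them add up to the barrier of 10.2 kcal/mol in electronic energy above the separated molecules at B3LYP-D3(BJ)/ma-def2-SVP (with p functions on hydrogen) in a conductor-like polarizable continuum model of methanol. With the energies refined on the same geometries, the calculation arrives at a barrier in electronic energy above the separated molecules at ωB97M-V/def2-TZVP//B3LYP-D3(BJ)/ma-def2-SVP (with p functions on hydrogen) in a conductor-like polarizable continuum model of methanol that comes to 10.4 kcal/mol. For this height, the blind forecast of 19.0 kcal/mol for the barrier in electronic energy above the separated molecules at ωB97M-V/def2-TZVP//B3LYP-D3(BJ)/ma-def2-SVP (with p functions on hydrogen) in a conductor-like polarizable continuum model of methanol was 8.6 kcal/mol too high.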